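Bonds to make and break, by label, from the reaction as drawn: `N#Cc1cccc(-c2cc[n:5][c:3]([N:1]=[N+:8]=[N-:9])c2)c1>>N#Cc1cccc(-c2cc[n:5]3[c:3](c2)[n:1][n:8][n:9]3)c1`. As drawn, from left to right, this step is an azide-tetrazole ring closure.

To make: N5-N9, between the ring nitrogen and the terminal nitrogen of the azide. To break: nothing outright. The chain N1, N8, N9 stays in one piece on both sides of the arrow. C3-N1 is a single bond in the azide as drawn and gains double-bond character in the product. N8-N9 is the third bond to watch: it is the outer link of the azide chain, drawn double there, and in the product it lies inside the new ring. N1-N8, the inner link, is also drawn double in the azide and loses double-bond character in the product.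

The reactant is one neutral molecule, so the closure happens within it. Its core is a six-membered pyridine ring. N5 is the ring nitrogen, with C3 and a ring carbon as its neighbours and no substituent. C3, right next to it, carries the azide through N1. In the azide, N8 has a formal plus charge and N9 a formal minus charge. The ring carbon para to N5 carries a phenyl ring, and that phenyl ring has a cyano group meta to the link. Both groups stand away from the reacting atoms and reappear unchanged in the product.

The product keeps the six-membered ring and gains a fused five-membered ring of four nitrogens and one carbon. This new ring shares C3 and N5 with the old one. N5 now bears N9 as a third ring neighbour, and the formal charges of the azide are gone.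

Barriers from the reactant at its lowest located minimum, in electronic energy, in the gas phase, on geometries optimised at B3LYP-D3(BJ)/def2-SVP. -0.7 kcal/mol: by so much this step's barrier moves from B3LYP/def2-SVP, 21.5 kcal/mol, to B3LYP-D3(BJ)/def2-SVP, 20.8 kcal/mol. Eight of ten of the 355 steps of its class computed alike show a move between -1.0 kcal/mol and -0.5 kcal/mol, with a median of -0.6 kcal/mol: this step lies inside that span. What to allow for on a next step of this class computed alike: 0.4 kcal/mol around the barrier at B3LYP/def2-SVP with the class's median added, as in eight of ten or more of these steps. On this step itself 21.5 kcal/mol with the median added gives 20.9 kcal/mol, 0.1 kcal/mol from the 20.8 kcal/mol at B3LYP-D3(BJ)/def2-SVP: within that allowance.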